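I read the drawing before anything else. The reactant is `[H]/[N:5]=[CH:1]/C[CH:7](O)[CH2:2][NH2:6]`, an open chain. At one end sits an imine: N5 is doubly bonded to C1, and N5 carries one hydrogen. C1 is joined to a methylene group, and that methylene is joined to C7. C7 bears the hydroxyl group. C7 is also bonded to C2, a methylene carbon that carries the primary amine N6. H6 is one of the hydrogens on N6.

Now the products. One is `[NH2:5][CH:1]1C[CH:7]1O`, a three-membered carbon ring with the hydroxyl group on C7 and an amino group on C1. The other is `[CH2:2]=[NH:6]`, built from C2 and N6. I write the whole change once with labels: `[H]/[N:5]=[CH:1]/C[CH:7](O)[CH2:2][NH2:6]>>O[CH:7]1C[CH:1]1[NH2:5].[NH:6]=[CH2:2]`.

I commit to the bond list. C7-C1 forms. N5-H6 forms. C7-C2 breaks. N6-H6 breaks. C2-N6 rises to a double bond. C1-N5 drops to a single bond. The reacting atoms N5, C1, C7, C2, N6 and H6 make a ring of six atoms at the transition state.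

What would one expect without numbers? The forecaster reasoned that an open chain would be traded for a small ring and that the products should lie above the reactant. It reasoned that a climb toward such a product should put the transition state late. The forecaster argued that the barrier should exceed the reaction energy and that such hydrogen transfers through a six-membered ring should cost something by themselves. It thought that the hydroxyl group on C7 and the nitrogen on C2 would keep the barrier from being extreme. On the sequence, the forecaster judged the hydrogen shift between the two nitrogens to be the easiest motion. It expected N5-H6 to change before C7-C1. The forecaster pictured a path in two stages, with the hydrogen shift expected ahead of the swap in the carbon skeleton.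

Now I walk the path. I fix my conventions: the level is B3LYP-D3(BJ)/def2-SVP in the gas phase and the energies are given in electronic energy, unless something else is named; a barrier is counted from the minimum at the reactant end of the path. One more: bond orders are Wiberg bond orders in the IAO basis.

I start at the reactant end and look at where H6 stands between the two nitrogens, and at the gap between C7 and C1. 2% into the stretch of the path in which the bonds change, the electronic energy at B3LYP-D3(BJ)/def2-SVP in the gas phase stands at 19.1 kcal/mol above the minimum at the reactant end of the path; C7-C1 is 2.33 Å long (bond order 0.02), N5-H6 is 1.86 Å long (0.08), C7-C2 is 1.73 Å long (0.90), N6-H6 is 1.03 Å long (0.85).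

Next I ask about the hydrogen. It leaves one nitrogen and lands on the other. How are the two events related? In the calculation, along the path N6-H6 and N5-H6 change together.

Where is the top? The transition state lies at 56% of the stretch of the path in which the bonds change. On the position of that top, the blind forecast that the transition state would be late holds: judged by how far the bond changes have come, the transition state is late.

How high is it? The path's summit corresponds to a barrier of 73.4 kcal/mol in electronic energy above the minimum at the reactant end of the path at B3LYP-D3(BJ)/def2-SVP in the gas phase. A second level on the same geometry yields a barrier of 82.3 kcal/mol in electronic energy above the minimum at the reactant end of the path at ωB97M-V/def2-TZVP//B3LYP-D3(BJ)/def2-SVP in the gas phase. For the height, then: the blind forecast of 46.0 kcal/mol for the barrier in electronic energy above the minimum at the reactant end of the path at B3LYP-D3(BJ)/def2-SVP in the gas phase lies 27.4 kcal/mol under the calculated value.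

I go on to the product end. There I look at the new ring bond, and at how distant C2 and N6 now are from C7 and H6. 97% into the stretch of the path in which the bonds change, the electronic energy at B3LYP-D3(BJ)/def2-SVP in the gas phase stands at 54.7 kcal/mol above the minimum at the reactant end of the path; C7-C1 is 1.66 Å long (bond order 0.83), N5-H6 is 1.03 Å long (0.85), C7-C2 is 2.52 Å long (0.05), N6-H6 is 1.92 Å long (0.07).

Two questions remain. Now the sequence. The blind forecast that N5-H6 would change before C7-C1 along the path stays open: the calculation does not settle it. The forecast that the path would run in two stages does not hold: the path has a single stage.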